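As drawn, `COC(=O)[C:6]([C:3](C)=[CH2:7])=[CH2:4].[CH2:9]=[O:5]>>COC(=O)[C:6]1=[C:3](C)[CH2:7][CH2:9][O:5][CH2:4]1` places a methyl ester group on C6 and a methyl group on C3, and these two carbons stand next to the reacting methylene ends C4 and C7. The step drawn here, read from left to right, is a hetero-Diels-Alder reaction of a diene with a heterodienophile. The diene `[CH2:7]=[C:3](C)[C:6](=[CH2:4])C(=O)OC` is a chain of four carbons, C4, C6, C3 and C7, with double bonds between C4 and C6 and between C3 and C7, and a single bond between C6 and C3. Its two outer carbons, C4 and C7, each bear two hydrogens and nothing else beyond the chain. C6 holds the ester group through the ester's carbonyl carbon, and C3 holds its methyl group. The heterodienophile `[CH2:9]=[O:5]` is formaldehyde: C9 bears two hydrogens and is doubly bonded to O5, and neither atom carries a substituent. All the species are neutral, with no formal charge on any atom. Two bonds form between the two molecules. C7-C9 forms, linking the methylene end beside the methyl-bearing C3 to the carbon of formaldehyde. C4-O5 forms, linking the methylene end beside the ester-bearing C6 to the oxygen. In the same step, C6-C4 drops to a single bond, C7-C3 drops to a single bond, and C9-O5 drops to a single bond. C3-C6 rises to a double bond. No bond to hydrogen changes, and the ester group and the methyl group keep all their bonds as drawn. The product `COC(=O)[C:6]1=[C:3](C)[CH2:7][CH2:9][O:5][CH2:4]1` holds a new six-membered ring of five carbons and one oxygen. O5 now bears C9 and C4 as a ring ether oxygen, C7, C9 and C4 are ring methylene carbons, and C3 and C6 share the one ring double bond, C3 with its methyl group and C6 with its ester group. Gas phase, electronic energies, barriers from the separated molecules; the geometries come from B3LYP-D3(BJ)/def2-SVP. +5.5 kcal/mol: by so much this step's barrier moves from B3LYP-D3(BJ)/def2-SVP, 12.3 kcal/mol, to ωB97M-V/def2-TZVP, 17.8 kcal/mol. The class's own record, 638 steps computed alike: a median move of +5.2 kcal/mol, eight of ten from +1.3 kcal/mol to +9.4 kcal/mol: this step lies inside that span. Add the class's median to a barrier at B3LYP-D3(BJ)/def2-SVP: in eight of ten or more of these steps the sum lay within 4.2 kcal/mol of the barrier at ωB97M-V/def2-TZVP; on a next step of the class allow for as much. On this step itself 12.3 kcal/mol with the median added gives 17.5 kcal/mol, 0.3 kcal/mol from the 17.8 kcal/mol at ωB97M-V/def2-TZVP: within that allowance.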